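`C[C:1](=O)[N:7](C)/[C:9](C)=[N:3]/c1ccccc1Cl`

Groups at the reacting atoms come up front. An acetyl group sits on N7: its carbonyl carbon is C1, which carries a methyl group and the carbonyl oxygen besides its bond to N7. N7 also bears a methyl group, and its third bond runs to C9. C9 bears a methyl group of its own and stands between the two nitrogens, singly bonded to N7 and doubly bonded to N3. N3 has an aryl ring on it, a phenyl ring with chlorine on the ring carbon next to the one bonded to N3. In the reactant, then, N3 has two neighbours, C9 and the ring, and N7 has three. The step as drawn: `C[C:1](=O)[N:7](C)/[C:9](C)=[N:3]/c1ccccc1Cl>>C[C:1](=O)[N:3](c1ccccc1Cl)/[C:9](C)=[N:7]/C`. The step drawn here, read from left to right, is a 1,3-shift of an acyl group between the two nitrogens of an amidine.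

Reactant and product are isomers: nothing enters or leaves. One bond forms and one breaks, and both are at C1. C1-N3 forms and C1-N7 breaks, so the acetyl group leaves N7 for N3. Two further bonds change order inside the amidine: N7-C9 rises to a double bond, and C9-N3 drops to a single bond. The carbonyl oxygen and the methyl group on C1 travel with C1, and no bond to them changes. The methyl groups on N7 and C9 and the aryl ring on N3 keep their bonds as well. In the product, N3 bears the acetyl group, the aryl ring and C9, and N7, with its methyl group, is now the doubly bonded nitrogen.

On geometries from B3LYP-D3(BJ)/def2-SVP throughout: electronic energies in the gas phase, with barriers from the reactant at its lowest located minimum. Between B3LYP-D3(BJ)/def2-SVP and ωB97M-V/def2-TZVP this step's barrier moves by +0.9 kcal/mol: from 31.1 kcal/mol to 32.0 kcal/mol. Of its class 49 steps are computed alike: for them that move has a median of +1.4 kcal/mol, and eight of ten lie between +0.8 kcal/mol and +2.0 kcal/mol: this step lies inside that span. The barrier at B3LYP-D3(BJ)/def2-SVP with the class's median added came within 0.6 kcal/mol of the barrier at ωB97M-V/def2-TZVP in eight of ten or more of these steps: allow for as much on a next step of the class. This step's own sum, 32.5 kcal/mol, misses its barrier at ωB97M-V/def2-TZVP by 0.5 kcal/mol: within the allowance; taken as it is, the barrier at B3LYP-D3(BJ)/def2-SVP misses that at ωB97M-V/def2-TZVP by 0.9 kcal/mol; this step is one of the 49 steps counted.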